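We begin at the reactant end of the path, with both molecules whole on the board and every bond as drawn: `[N-:8]=[N+:4]=[O:6].FC(F)(F)OC[C:7]#[CH:3]>>FC(F)(F)OC[c:7]1[o:6][n:4][n:8][cH:3]1`. Take the left molecule. It is a chain of three atoms, N8, N4 and O6, with N4 in the middle, double bonds to both its neighbours, a formal plus charge on N4 and a formal minus charge on N8. O6 carries no formal charge. Now the right molecule. C7 and C3 are joined by a triple bond. C3 carries a hydrogen. C7 carries the side chain: a methylene carbon, then an oxygen, then the trifluoromethyl group.

As drawn, from left to right, this step is a 1,3-dipolar cycloaddition of nitrous oxide to an alkyne.

Let us read what the drawing demands. Two bonds form, O6-C7 and N8-C3. O6 goes to the carbon with the side chain, and N8 goes to the carbon with the hydrogen. On the right of the arrow we count a ring of five atoms: O6, N4, N8, C3 and C7, in that sequence around the ring. N4 keeps both of its neighbours, and the formal charges are gone from the drawing. The side chain stays on C7 and the hydrogen stays on C3. The drawing leaves open how high the climb is and where on the way the transition state stands. We turn to the calculation for both.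

Here the level is B3LYP-D3(BJ)/def2-SVP in the gas phase, energies are told in electronic energy and a barrier is measured from the complex of the two partners, save where something else is named. Charges are IAO charges and bond orders are Wiberg bond orders in the IAO basis. We keep our eyes on two pairs of atoms, O6 with C7 and N8 with C3: once 2% of the stretch of the path in which the bonds change lies behind, the electronic energy at B3LYP-D3(BJ)/def2-SVP in the gas phase has come to 16.2 kcal/mol above the complex of the two partners; O6-C7 measures 2.42 Å (bond order 0.06), N8-C3 measures 2.36 Å (0.08).

Where on the stretch does the transition state lie? The transition state lies at 33% of the stretch of the path in which the bonds change. How far do the two forming bonds stand in bond order at that transition state? At the transition state the two forming bonds stand, on average, at 27% of their change in bond order; under 40% counts as early and over 60% as late, so it is early; the per cent of the stretch measures something else, the place on the way.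

How high is that climb? The calculation gives a 26.0 kcal/mol barrier at B3LYP-D3(BJ)/def2-SVP in the gas phase, in electronic energy, above the complex of the two partners. Beside it stands a 30.2 kcal/mol barrier at ωB97M-V/def2-TZVP//B3LYP-D3(BJ)/def2-SVP in the gas phase, in electronic energy, above the complex of the two partners. The path runs in one stage.

What do O6-C7 and N8-C3 measure toward the close of the stretch? Once 99% of the stretch of the path in which the bonds change lies behind, the electronic energy at B3LYP-D3(BJ)/def2-SVP in the gas phase has come to 32.3 kcal/mol below the complex of the two partners; O6-C7 measures 1.41 Å (bond order 1.09), N8-C3 measures 1.40 Å (1.22). The point at 99% of that stretch is not the path's end: its energy stands 9.4 kcal/mol above the minimum at the product end of the path. For the step as drawn, the calculation finds a reaction energy of -41.7 kcal/mol at B3LYP-D3(BJ)/def2-SVP in the gas phase, in electronic energy, between the minima at the two ends of the path.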